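What can I read off this step, atom by atom, and which bonds does it change?

Start with the groups at the reacting atoms in the reaction as drawn: `C[N+:7](C)([C@H:5](CC#N)[CH3:9])[O-:2]>>N#CC[CH:5]=[CH2:9].C[N:7](C)[OH:2]`. The step drawn here, read from left to right, is a Cope elimination. On the left stands one molecule, `[CH3:9][C@@H:5](CC#N)[N+:7](C)(C)[O-:2]`, an amine oxide. N7 carries the formal positive charge, two methyl groups, C5, and O2, which has the formal negative charge. C5 is a stereocentre: it bears one hydrogen, the methyl carbon C9 and a cyanomethyl group. H9 is one of the three hydrogens on C9. On the right stand two neutral molecules. One is `[CH2:9]=[CH:5]CC#N`, a nitrile with a methylene end at C9. The other is `C[N:7](C)[OH:2]`, a hydroxylamine with two methyl groups on N7. The new single bond is H9-O2, which forms. H9-C9 breaks, and C5-N7 breaks. C9-C5 rises to a double bond.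

The two levels differ in how the energy is computed, not in the structures: the geometries are those of B3LYP-D3(BJ)/def2-SVP; the energies are electronic, in the gas phase; by reaction energy is meant the difference between the separate, relaxed molecules of the two sides. At B3LYP/def2-SVP this step's reaction energy is 1.3 kcal/mol; at B3LYP-D3(BJ)/def2-SVP it is 9.6 kcal/mol; the shift is +8.3 kcal/mol. Within the class, over 61 counted steps, the median shift is +8.2 kcal/mol, with eight of ten between +6.5 kcal/mol and +10.3 kcal/mol; this step, one of those counted, lies inside that span. On a further step of the class, the estimate of the reaction energy at B3LYP-D3(BJ)/def2-SVP is the value at B3LYP/def2-SVP plus 8.2 kcal/mol; 2.1 kcal/mol is the margin, that span's farthest reach from its median; that margin is on the change of level alone. This step by the rule: 1.3 kcal/mol plus 8.2 kcal/mol comes to 9.5 kcal/mol, against 9.6 kcal/mol at B3LYP-D3(BJ)/def2-SVP, a gap of 0.1 kcal/mol, inside the margin.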